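`C/[CH:7]=[CH:8]/Br.CC(C)[C:10](=[O:3])[O:1][OH:6]`

Start with what hangs on the double bond: a methyl group on C7 and a bromine on C8. On the peracid an isopropyl group sits on the acyl carbon C10, which carries the carbonyl oxygen O3 and is joined through O1 to O6, with H6 on O6. The reaction as drawn is `C/[CH:7]=[CH:8]/Br.CC(C)[C:10](=[O:3])[O:1][OH:6]>>C[C@H:7]1[C@H:8](Br)[O:6]1.CC(C)[C:10]([OH:3])=[O:1]`. As drawn, from left to right, this step is an epoxidation of an alkene by a peracid (the Prilezhaev reaction).

Read across the arrow, O6 ends up bonded to both C7 and C8, so C7-O6 and C8-O6 form and C7-C8 drops to a single bond. O6-O1 breaks, O6-H6 breaks and H6-O3 forms. On the acid side O1-C10 rises to a double bond and C10-O3 drops to a single bond.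

From these structures the forecaster reasoned that the bromine on C8 would leave the alkene poorer in electrons and that oxygen transfer would slow on that account. The isopropyl group on C10 was thought to add a little more to the barrier. The forecaster expected the methyl-bearing C7 to be the more nucleophilic end, so C7-O6 should develop early. H6 would stay on O6 through the saddle point and move to O3 only on the downhill side. The forecaster argued that a deactivated alkene would give a central transition state. The forecaster pictured two stages through that one transition state: oxygen transfer with oxygen-oxygen scission, then the proton shift.

Energies are given in electronic energy at B3LYP-D3(BJ)/def2-SVP in the gas phase and a barrier is counted from the complex of the two partners, unless something else is named. By bond order is meant the Wiberg bond order in the IAO basis, by charge the IAO charge.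

Where does the transition state lie? The transition state lies at 41% of the stretch of the path in which the bonds change. Keep an eye on C7-O6 and O6-O1 at this saddle point: 41% into the stretch of the path in which the bonds change, the electronic energy at B3LYP-D3(BJ)/def2-SVP in the gas phase stands at 20.3 kcal/mol above the complex of the two partners; C7-O6 is 1.91 Å long (bond order 0.39), C8-O6 is 2.19 Å long (0.26), H6-O3 is 1.61 Å long (0.16), O6-H6 is 1.02 Å long (0.70), O6-O1 is 1.87 Å long (0.48). Now set C7-O6 beside C8-O6 and O6-H6. At the transition state, C8-O6 is less advanced than C7-O6, and at the transition state, O6-H6 is less advanced than C7-O6. As for where that puts the saddle point, the blind forecast that the transition state would be central does not hold: the several forming and breaking bonds have made 30% of their change in bond order at the transition state, on average: by that measure (under 40% early, over 60% late) it is early; where it lies on the way, in per cent of the stretch, is another measure.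

How high is it? The calculation gives a barrier of 30.8 kcal/mol at ωB97M-V/def2-TZVP//B3LYP-D3(BJ)/def2-SVP in the gas phase, in electronic energy, above the complex of the two partners. The path's own figure is a barrier of 20.3 kcal/mol at B3LYP-D3(BJ)/def2-SVP in the gas phase, in electronic energy, above the complex of the two partners. The blind forecast of 18.0 kcal/mol for the barrier in electronic energy above the complex of the two partners at B3LYP-D3(BJ)/def2-SVP in the gas phase turned out 2.3 kcal/mol too low.

Do the bonds change together or one after the other? The blind forecast that C7-O6 would change before O6-H6 along the path holds: along the path O6-H6 lags behind C7-O6. In figures, C7-O6 reaches half of its change at 45% of the stretch of the path in which the bonds change, and O6-H6 reaches half of its change at 80% of that stretch. Now O6-O1. O6-O1 reaches half of its change at 41% of that stretch, and along the path O6-O1 changes before O6-H6. The hydrogen has two bonds to watch, H6-O3 and O6-H6. Along the path H6-O3 and O6-H6 change together.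

Then the overall shape. The blind forecast that the path would run in two stages does not hold: the path has a single stage.

Look now at H6 between O6 and O3: 98% into the stretch of the path in which the bonds change, the electronic energy at B3LYP-D3(BJ)/def2-SVP in the gas phase stands at 24.0 kcal/mol below the complex of the two partners; C7-O6 is 1.43 Å long (bond order 0.92), C8-O6 is 1.72 Å long (0.79), H6-O3 is 1.00 Å long (0.71), O6-H6 is 1.62 Å long (0.15), O6-O1 is 2.32 Å long (0.03). At 98% of that stretch the path is not yet at its end: the energy there lies 32.7 kcal/mol above the minimum at the product end of the path. The step has a -56.7 kcal/mol reaction energy at B3LYP-D3(BJ)/def2-SVP in the gas phase, in electronic energy, between the minima at the two ends of the path.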